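Student: How well can somebody who sees only the structures foretell the barrier and the transition state of this step?

Tutor: Let us begin with what the forecaster could see and what stayed hidden. It had the structures, the bonds that change, the level, the medium and the question. It had no number of any kind: no energy, no length, no bond order. You can stand in the same place, so here is the step as drawn: `COC(=O)[C@]1(OC(C)=O)C[C@@H:5]2[N:3]=[N:4][C@H:9]1[CH:6]=[N:2]2>>COC(=O)[C@]1(OC(C)=O)C[CH:5]=[N:2][CH:6]=[CH:9]1.[N:4]#[N:3]`.

As drawn, from left to right, this step is a retro-Diels-Alder loss of dinitrogen from the bicyclic adduct of an azine and an alkene.

Read the left side slowly. C5 and C9 are bridgeheads. One bridge between them is the doubly bonded pair N3 and N4. A second is the imine unit of N2 and C6, with N2 on C5 and C6 on C9. The third runs through a methylene carbon on C5 and a quaternary carbon on C9, and that quaternary carbon bears the ester group and an acetoxy group. Now read the right side. C9-N4 and N3-C5 break, and N4-N3 rises to a triple bond in the departing dinitrogen. In the ring, N2-C6 drops to a single bond, while C5-N2 and C9-C6 rise to double bonds. What remains is a ring of six atoms.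

From there the forecaster began to reason. It pictured a plain bicyclic compound of this kind as the point of comparison. It mistakenly reasoned that both forming ring double bonds would land in conjugation with the existing imine; in fact that imine bond becomes single, and they end up conjugated with each other. It also reasoned that the nearby ester group would add stabilisation at C9. A barrier somewhat below the plain case should result, and the forecaster settled on a single figure for it.

The forecaster judged the two breaking bonds to be unequal. It reasoned that loosening C9-N4 would put electron density on C9 beside the imine carbon C6. Loosening N3-C5 would leave density on C5 beside N2, and that stabilisation should be weaker. It concluded that C9-N4 should be the more stretched of the two at the transition state.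

On the position of the transition state, the forecaster reasoned that a strongly downhill step should have no late transition state. It also reasoned that both bonds would need appreciable stretching before the triple bond and the new conjugation paid off. It therefore judged the transition state to be central.

Now we open the calculation, and the height of the climb comes at the start. Barriers are counted from the minimum at the reactant end of the path; unless something else is named they are given in electronic energy, in the gas phase, at PBE0-D3(BJ)/def2-TZVP//B3LYP-D3(BJ)/def2-SVP. The calculation gives a barrier of 10.4 kcal/mol in electronic energy above the minimum at the reactant end of the path at PBE0-D3(BJ)/def2-TZVP//B3LYP-D3(BJ)/def2-SVP in the gas phase. The blind forecast of 29.0 kcal/mol for the barrier in electronic energy above the minimum at the reactant end of the path at PBE0-D3(BJ)/def2-TZVP//B3LYP-D3(BJ)/def2-SVP in the gas phase lies 18.6 kcal/mol over the calculated value. For the whole step there is a -29.9 kcal/mol reaction energy in electronic energy between the minima at the two ends of the path at PBE0-D3(BJ)/def2-TZVP//B3LYP-D3(BJ)/def2-SVP in the gas phase.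

Next comes the geometry. The optimised structures have C9-N4 at 1.51 Å at the reactant end of the path and C9-N4 at 1.88 Å at the transition state. The forecast of 2.20 Å for C9-N4 is 0.32 Å longer than the calculated value. The second breaking bond appears as N3-C5 at 1.51 Å at the reactant end of the path and N3-C5 at 1.78 Å at the transition state. The forecast of 1.90 Å for N3-C5 is 0.12 Å longer than the calculated value and counts as a hit. Side by side, N3-C5 at the transition state, 1.78 Å, is shorter than C9-N4, 1.88 Å.

Lengths alone leave open how far each bond has come, and for that we turn to electronic measures. Here the bond orders are of Wiberg's kind, in the IAO basis and the charges are IAO charges, at B3LYP-D3(BJ)/def2-SVP. The bond order of C9-N4 at the transition state, 0.55, and that of N3-C5, 0.60, are about the same. Inside the ring, the computed saddle point has a C9-C6 bond order of 1.25 at the transition state, a C5-N2 bond order of 1.26 and an N2-C6 bond order of 1.59. The departing nitrogen pair shows an N4-N3 bond order of 2.35. Now the progress of the two breaking bonds: C9-N4 has made 41% of its change in bond order, and N3-C5 has made 36% of its change in bond order. The two breaking bonds have made 39% of their change in bond order on average, with a synchronicity of 0.93 at the transition state. Along the path the bonds change in one stage. On the look of the transition state, the blind forecast that the transition state would be central does not hold: the transition state is early. PBE0-D3(BJ)/def2-TZVP puts this step's reaction energy too high: on the same geometries ωB97M-V/def2-TZVP gives -36.9 kcal/mol.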